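What has to happen to the bonds in `N#Cc1cn[nH:2][c:9](=[O:3])c1.[OH2:7]>>N#Cc1cn[n:2][c:9]([OH:3])c1.[OH2:7]`, and how does the path run from one side to the other?

Let us list the bonds first. H2-N2 breaks and O7-H7 breaks, while H2-O7 forms and O3-H7 forms. Now look at the structures that carry them. The reactant `N#Cc1cn[nH:2][c:9](=[O:3])c1` is a six-membered ring with two neighbouring nitrogens and a cyano group on a ring carbon. N2 bears H2, and it is joined to C9, which bears O3. The partner `[OH2:7]` brings O7 and H7. In `N#Cc1cn[n:2][c:9]([OH:3])c1`, N2 has lost H2 and O3 carries the former H7. C9-O3 drops to a single bond. The second product `[OH2:7]` holds the former H2 on O7, so O7 takes up one hydrogen and gives away another. The step drawn here, read from left to right, is a tautomerisation by a 1,3-proton shift over one relay molecule.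

Three matters stay open for our walk along the path: where the transition state lies, how high it stands, and whether the bonds change together or one after the other. Two conventions will serve us for all of this. Bond orders are Wiberg bond orders in the IAO basis. Also, unless the sentence names something else, read every energy as electronic energy at B3LYP-D3(BJ)/ma-def2-SVP (with p functions on hydrogen) in a conductor-like polarizable continuum model of water and every barrier as measured from the complex of the two partners; the geometries were optimised in that medium too.

Look at H2 and H7 and the atoms on either side of them. At 2% of the stretch of the path in which the bonds change, the electronic energy at B3LYP-D3(BJ)/ma-def2-SVP (with p functions on hydrogen) in a conductor-like polarizable continuum model of water is 1.4 kcal/mol above the complex of the two partners, with H2-O7 at 1.76 Å (bond order 0.10), O3-H7 at 1.73 Å (0.12), H2-N2 at 1.04 Å (0.78), O7-H7 at 0.99 Å (0.75).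

Where does the transition state lie? The transition state comes at 54% of the stretch of the path in which the bonds change.

How high does it stand? The calculation gives a barrier of 17.1 kcal/mol at B3LYP-D3(BJ)/ma-def2-SVP (with p functions on hydrogen) in a conductor-like polarizable continuum model of water, in electronic energy, above the complex of the two partners. Beside it stands a barrier of 18.2 kcal/mol at ωB97M-V/def2-TZVP//B3LYP-D3(BJ)/ma-def2-SVP (with p functions on hydrogen) in a conductor-like polarizable continuum model of water, in electronic energy, above the complex of the two partners.

How far have the four bonds come at that point? At the transition state the four forming and breaking bonds stand, on average, at 51% of their change in bond order; under 40% counts as early and over 60% as late, so it is central; the per cent of the stretch measures something else, the place on the way.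

Now for the bonds, pair by pair. The path has a single stage. Do H2-O7 and H2-N2 change together or one after the other? Along the path H2-O7 and H2-N2 change together. And what of O3-H7 and O7-H7, the pair around H7? Along the path O3-H7 and O7-H7 change together.

Which of the two new bonds has come further at the transition state, H2-O7 or O3-H7? At the transition state, H2-O7 is further along than O3-H7. And which of the two breaking bonds, H2-N2 or O7-H7? H2-N2 is further along than O7-H7 at the transition state.

Now look at the former H2 on O7 and the former H7 on O3. At 97% of the stretch of the path in which the bonds change, the electronic energy at B3LYP-D3(BJ)/ma-def2-SVP (with p functions on hydrogen) in a conductor-like polarizable continuum model of water is 8.5 kcal/mol above the complex of the two partners, with H2-O7 at 0.99 Å (bond order 0.73), O3-H7 at 1.01 Å (0.69), H2-N2 at 1.76 Å (0.14), O7-H7 at 1.62 Å (0.17). The step carries a 7.6 kcal/mol reaction energy at B3LYP-D3(BJ)/ma-def2-SVP (with p functions on hydrogen) in a conductor-like polarizable continuum model of water, in electronic energy, between the minima at the two ends of the path.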